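`O=[c:2]1[o:4][c:9](-c2cccc(-c3ccco3)c2)[n:1][s:7]1`

Start with the ring as drawn, before anything else. C2 bears the exocyclic oxygen as a carbonyl group and sits between O4 and S7. C9 sits between O4 and N1 and carries a benzene ring, and that benzene ring has a furyl group in the meta position. N1 joins C9 to S7, so you are looking at a ring of five atoms: C2, O4, C9, N1 and S7. Here is the step as drawn: `O=[c:2]1[o:4][c:9](-c2cccc(-c3ccco3)c2)[n:1][s:7]1>>O=[C:2]=[O:4].c1cc(-c2ccco2)cc([C:9]#[N+:1][S-:7])c1`.

The step drawn here, read from left to right, is a loss of carbon dioxide from a 1,3,4-oxathiazol-2-one to a nitrile sulfide.

Compare the two sides and you can see that C9-O4 breaks and S7-C2 breaks. C2-O4 rises to a double bond, and C9-N1 is drawn as a triple bond on the right.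

What would you expect from these structures alone? The forecaster reasoned that S7-C2 would be long and weak and that C9-O4 would stay in place until the carbon-nitrogen triple bond had largely developed. It reasoned that S7-C2 should therefore go well ahead of C9-O4 at the saddle point. The forecaster expected a single concerted motion with no intermediate, since the separating ends should stay apart only for a moment. The forecaster judged that the ring would give up delocalization of its own and that the nitrile sulfide would be a high-energy species. It concluded that the transition state should sit late with both bonds stretched. The forecaster inferred the height of the barrier from the sustained heating that rings of this type should need.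

Now walk the path. Unless something else is named, an energy here is an electronic energy at B3LYP-D3(BJ)/def2-SVP in the gas phase, and a barrier is counted from the minimum at the reactant end of the path. By bond order is meant the Wiberg bond order in the IAO basis, by charge the IAO charge.

Where does the transition state lie? The transition state comes at 48% of the stretch of the path in which the bonds change. Put your eye on C9-O4 and S7-C2: 49% into the stretch of the path in which the bonds change, the electronic energy at B3LYP-D3(BJ)/def2-SVP in the gas phase stands at 33.6 kcal/mol above the minimum at the reactant end of the path; C9-O4 is 2.07 Å long (bond order 0.25), S7-C2 is 2.20 Å long (0.52).

Do the bonds change together or one after the other? The blind forecast that S7-C2 would change before C9-O4 along the path does not hold: along the path C9-O4 changes before S7-C2. In the calculation, C9-O4 is half changed at 32% of the stretch of the path in which the bonds change, and S7-C2 is half changed at 48% of that stretch.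

How far have the bond changes come at the saddle point? The blind forecast that the transition state would be late holds: judged by how far the bond changes have come at the transition state, 62% on average (under 40% early, over 60% late), the transition state is late; the per cent of the stretch says where it lies on the way, which is another measure.

And the shape of the path? The blind forecast that the path would run in one stage holds: the path has a single stage.

How high is the barrier? You meet a 41.1 kcal/mol barrier in electronic energy above the minimum at the reactant end of the path at ωB97M-V/def2-TZVP//B3LYP-D3(BJ)/def2-SVP in the gas phase in the calculation. Beside it stands a 33.6 kcal/mol barrier in electronic energy above the minimum at the reactant end of the path at B3LYP-D3(BJ)/def2-SVP in the gas phase. The blind forecast of 33.0 kcal/mol for the barrier in electronic energy above the minimum at the reactant end of the path at B3LYP-D3(BJ)/def2-SVP in the gas phase lies 0.6 kcal/mol under the calculated value and counts as a hit.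

Then return to C9-O4 and S7-C2: 98% into the stretch of the path in which the bonds change, the electronic energy at B3LYP-D3(BJ)/def2-SVP in the gas phase stands at 19.0 kcal/mol above the minimum at the reactant end of the path; C9-O4 is 2.49 Å long (bond order 0.02), S7-C2 is 2.70 Å long (0.11). The point at 98% of that stretch is not the path's end: its energy stands 10.6 kcal/mol above the minimum at the product end of the path. The calculation gives a reaction energy in electronic energy between the minima at the two ends of the path at B3LYP-D3(BJ)/def2-SVP in the gas phase that comes to 8.4 kcal/mol.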